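Exam question: follow the reaction `COC(=O)[N:5]=[N+:8]=[N-:7].C=CC[CH:4]=[CH2:1]>>C=CC[C@H:4]1[N:5](C(=O)OC)[N:8]=[N:7][CH2:1]1` along its path, from the reactant end to the product end, and say where its transition state lies and how high its barrier stands.

Two bonds have to be made, N5-C4 and N7-C1, and no bond has to be broken outright. In the azide, N5 is the nitrogen that carries the ester group, N8 is the middle nitrogen with the formal positive charge, and N7 is the terminal nitrogen with the formal negative charge. The partner `C=CC[CH:4]=[CH2:1]` holds two carbon-carbon double bonds, separated by one methylene group, and only one of them reacts: C1 is its terminal methylene carbon, and C4 is the carbon that carries the allyl chain.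

As drawn, C4-C1 drops to a single bond. N5-N8 drops to a single bond as well, while N8-N7 is drawn double on both sides of the arrow. In the product `C=CC[C@@H:4]1[CH2:1][N:7]=[N:8][N:5]1C(=O)OC`, the atoms N5, N8, N7, C1 and C4 make up a ring of five atoms. C4 ends up bonded to N5, and C1 to N7, so the nitrogen with the ester group stands in the ring next to the carbon with the allyl chain. The second carbon-carbon double bond stands unchanged, and the formal charges of the azide are gone.

The step drawn here, read from left to right, is a 1,3-dipolar cycloaddition of an azide to an alkene.

Before any number, the terms. Unless something else is named, barriers are counted from the complex of the two partners and given in electronic energy, in the gas phase, at B3LYP-D3(BJ)/def2-SVP. Bond orders are Wiberg bond orders in the IAO basis.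

The distances to watch along the path are those of N5-C4 and N7-C1. Once 2% of the stretch of the path in which the bonds change lies behind, the electronic energy at B3LYP-D3(BJ)/def2-SVP in the gas phase has come to 9.8 kcal/mol above the complex of the two partners; N5-C4 measures 2.54 Å (bond order 0.05), N7-C1 measures 2.66 Å (0.06).

Where does the transition state lie? 42% of the stretch of the path in which the bonds change lies before the transition state. How far have the two forming bonds come at that point? At the transition state the two forming bonds stand, on average, at 33% of their change in bond order; under 40% counts as early and over 60% as late, so it is early; the per cent of the stretch measures something else, the place on the way. How high does that saddle point stand? The calculation gives a barrier that comes to 17.0 kcal/mol in electronic energy above the complex of the two partners at B3LYP-D3(BJ)/def2-SVP in the gas phase. Beside it stands a barrier that comes to 21.8 kcal/mol in electronic energy above the complex of the two partners at ωB97M-V/def2-TZVP//B3LYP-D3(BJ)/def2-SVP in the gas phase. The path runs in one stage.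

Now look again at N5-C4 and N7-C1, the two new bonds of the ring. Once 77% of the stretch of the path in which the bonds change lies behind, the electronic energy at B3LYP-D3(BJ)/def2-SVP in the gas phase has come to 2.9 kcal/mol above the complex of the two partners; N5-C4 measures 1.89 Å (bond order 0.67), N7-C1 measures 1.70 Å (0.83). At 77% of that stretch the path is not yet at its end: the energy there lies 29.4 kcal/mol above the minimum at the product end of the path. The whole step has a reaction energy that comes to -26.5 kcal/mol in electronic energy between the minima at the two ends of the path at B3LYP-D3(BJ)/def2-SVP in the gas phase.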